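Notes on the silyl-substituted ring, starting with the drawing. The reactant `C[C@H:3]1[O:1][C:7](=O)[CH2:4][CH:9]=[C:5]1[Si](C)(C)C` is a six-membered cyclic ester whose ring runs C3, O1, C7, C4, C9, C5. C3 carries a methyl group and a hydrogen, and it is bonded to the ring oxygen O1. Its neighbour C5 carries the trimethylsilyl group and is doubly bonded to C9. C7 is the carbonyl carbon, joined to O1 and to the methylene carbon C4, and C4 closes the chain to C9. The methyl group and the silyl group therefore sit on adjacent ring atoms, and both of those atoms are reacting atoms.

The labelled change is `C[Si](C)(C)[C:5]1=[CH:9][CH2:4][C:7](=O)[O:1][C@@H:3]1C>>C[Si](C)(C)/[C:5](=[CH:3]/C)[CH:9]=[CH2:4].O=[C:7]=[O:1]`. C3-O1 breaks and C4-C7 breaks. C7 leaves with both oxygens as carbon dioxide, and O1-C7 rises to a double bond. C3-C5 and C4-C9 each rise to a double bond, while C9-C5 drops to a single bond.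

Both paths start from the same reactant and change these same bonds. They differ in the geometry of the new C3-C5 double bond. The E-alkene path gives `[CH2:4]=[CH:9]/[C:5](=[CH:3]\C)[Si](C)(C)C`, with the methyl group on C3 across from the silyl group on C5. The Z-alkene path gives `C=C/C(=C/C)[Si](C)(C)C`, with those two groups on the same side.

The forecaster reasoned that the methyl group on the Z-alkene path would be pushed against the silyl group, both at the transition state and in the forming diene. The forecaster reasoned that the methyl group on the E-alkene path would stay clear of silicon and would meet only the hydrogens on C4 and C9. The forecaster judged that those hydrogens would be small partners next to the three methyl groups on silicon. The forecaster expected that the E-alkene path would have the lower barrier, and that the gap between the two would be moderate.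

The level is ωB97M-V/def2-TZVP//B3LYP-D3(BJ)/def2-SVP in the gas phase and the energies are given in electronic energy, unless something else is named; a barrier is counted from the reactant at its lowest located minimum. On the order of the two paths, the blind forecast that the E-alkene path would have the lower barrier does not hold: the barrier in electronic energy above the reactant at its lowest located minimum at ωB97M-V/def2-TZVP//B3LYP-D3(BJ)/def2-SVP in the gas phase on the Z-alkene path, 42.5 kcal/mol, is lower than that on the E-alkene path, 49.0 kcal/mol. The blind forecast of 2.5 kcal/mol for the gap by which the E-alkene path would lie below the other, both barriers taken in electronic energy above the reactant at its lowest located minimum at ωB97M-V/def2-TZVP//B3LYP-D3(BJ)/def2-SVP in the gas phase, came out 9.0 kcal/mol too large.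

The Z-alkene path is favoured over the E-alkene path, of the paths computed, and the barrier in electronic energy above the reactant at its lowest located minimum at ωB97M-V/def2-TZVP//B3LYP-D3(BJ)/def2-SVP in the gas phase of the E-alkene path lies 6.5 kcal/mol above that of the Z-alkene path.

Now the two transition states themselves. For the bond changes, bond orders are Wiberg bond orders in the IAO basis, at B3LYP-D3(BJ)/def2-SVP. Placement along the reaction coordinate comes next: the transition state is central in both paths. Side by side, the two paths are about the same in the C4-C7 distance, the C3-O1 distance, the mean share of their change in bond order that the two breaking bonds have made and the synchronicity, all at the transition state.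

C3-O1 and C4-C7 are the two bonds to watch at each saddle point. At the E-alkene transition state, C3-O1 is further along than C4-C7. At the Z-alkene transition state, C4-C7 is less advanced than C3-O1.

Each path ends at carbon dioxide plus its own diene, and the two dienes differ only at the C3-C5 double bond. For these end points, the reaction energy in electronic energy between the separate, relaxed molecules of the two sides at ωB97M-V/def2-TZVP//B3LYP-D3(BJ)/def2-SVP in the gas phase on the Z-alkene path, 8.7 kcal/mol, is higher than that on the E-alkene path, 7.5 kcal/mol.

One more look at the barriers, this time with the method that gave the geometries: the barrier in electronic energy above the reactant at its lowest located minimum at B3LYP-D3(BJ)/def2-SVP in the gas phase on the E-alkene path, 42.5 kcal/mol, is higher than that on the Z-alkene path, 36.7 kcal/mol.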